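How high is the barrier when this aryl radical closes onto its own allyl group, and how long is the new bond at the saddle point?

Let us look at the drawing together: `c1c(ccc(c1)Br)Nc1c(N(C[CH:9]=[CH2:5])C(c2ccncc2)=O)[c:3]c(cc1)C(F)(F)F>>c1(ccc(Nc2ccc(C(F)(F)F)[c:3]3c2N(C(c2ccncc2)=O)C[CH:9][CH2:5]3)cc1)Br`. C3 is the ring carbon with the open valence. One of its neighbours bears the trifluoromethyl group, and the other bears the amide nitrogen. That nitrogen-bearing carbon has the arylamino group on its far side. On the amide nitrogen hangs the allyl group, with a methylene joining the nitrogen to C9, and C5 is the terminal methylene end of the double bond. C5-C3 forms, and C5-C9 becomes single, with the open valence now on C9.

In kind, the step is an attack of an aryl radical on an allyl group that closes a six-membered ring.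

What could one say from the structures alone? The forecaster reasoned that an aryl radical was very reactive. It reasoned that gaining a strong carbon-carbon single bond at the expense of a pi bond should give an early transition state. The trifluoromethyl group was expected to help slightly by making the radical more electrophilic. The forecaster thought that the short tether would have to twist for C5 to reach the radical orbital, and that this twist would cost energy. An early transition state should keep the forming bond long, though the forecaster thought that the ring constraint might compress it slightly.

Now for the calculation. The saddle point has C5-C3 measuring 2.40 Å in the transition structure. The forecast of 2.32 Å for C5-C3 came out 0.08 Å too short. The allyl double bond appears as C5-C9 at 1.32 Å at the start of the path, C5-C9 at 1.34 Å in the transition structure and C5-C9 at 1.49 Å at the product end of the path.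

Next comes the height of the step. Here numbers mean gas-phase electronic energy, counted from the minimum on the reactant side. Both geometries and energies stem from a neural network potential named OrbMol v2. This closure has a barrier that comes to 2.0 kcal/mol. The blind forecast of 7.5 kcal/mol for the barrier came out 5.5 kcal/mol too high. For the step as a whole, the calculation gives a reaction energy of -40.6 kcal/mol from the first minimum to the last. The barrier belongs to one starting conformer. The potential imitates ωB97M-V/def2-TZVPD.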